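I start with the groups, and here is the step as drawn: `COC(=O)[c:5]1[n:9][n:4][cH:11][n:3][n:7]1.c1ccc([C:8]#[CH:10])nc1>>COC(=O)[C@:5]12[N:9]=[N:4][C@H:11]([N:3]=[N:7]1)[CH:10]=[C:8]2c1ccccn1`. C5 carries the ester group. C11 carries a hydrogen. These two are the carbons of a ring of six atoms, and the other four atoms of that ring are nitrogens. On the other molecule, C8 carries the pyridyl ring and C10 carries a hydrogen.

What must change? C5-C8 forms. C11-C10 forms. C5-N7, C5-N9, N3-C11 and N4-C11 drop to single bonds. N7-N3 and N9-N4 rise to double bonds. The triple bond C8-C10 ends up drawn double. In the product, C5 and C11 are joined by three bridges of two atoms each: N9 and N4, N7 and N3, C8 and C10.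

The step drawn here, read from left to right, is a Diels-Alder reaction of an azine with an alkyne.

Now the forecast from the structures alone. The forecaster reasoned that the ester group on C5 would lower the empty orbital of the ring, and that this would pull the barrier down. The forecaster judged the linear alkyne a poor partner. The pyridyl ring on C8 should work against the polarity the reaction wants. The forecaster judged the pairing moderately activated. The forecaster expected a clearly downhill reaction, with two strong new carbon-carbon bonds replacing one alkyne pi bond and the delocalisation of the ring. Some tension in the bicyclic product should offset part of that gain.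

Now I need an energy. Here the level is ωB97M-V/def2-TZVP//B3LYP-D3(BJ)/def2-SVP in the gas phase, energies are told in electronic energy and a barrier is measured from the separated molecules, save where something else is named.

How high is the climb? The calculation gives a barrier that comes to 14.1 kcal/mol above the separated molecules, in electronic energy at ωB97M-V/def2-TZVP//B3LYP-D3(BJ)/def2-SVP in the gas phase. For this climb, the blind forecast of 23.0 kcal/mol for the barrier in electronic energy above the separated molecules at ωB97M-V/def2-TZVP//B3LYP-D3(BJ)/def2-SVP in the gas phase lies 8.9 kcal/mol over the calculated value.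

I keep those geometries and change the level. The barrier in electronic energy above the separated molecules in the gas phase, always with the saddle point and the minima on both sides as optimised at B3LYP-D3(BJ)/def2-SVP, comes to 7.5 kcal/mol at B3LYP-D3(BJ)/def2-SVP, 5.8 kcal/mol at B3LYP-D3(BJ)/6-31G(d), 11.0 kcal/mol at B3LYP-D3(BJ)/def2-TZVP, 13.5 kcal/mol at ωB97X-D/6-311+G(d,p) and 14.1 kcal/mol at ωB97M-V/def2-TZVP. I take the shifts one at a time. With B3LYP-D3(BJ)/def2-SVP as the reference, B3LYP-D3(BJ)/6-31G(d)//B3LYP-D3(BJ)/def2-SVP gives a barrier, counted from the separated molecules, that is 1.7 kcal/mol lower, in electronic energy in the gas phase. Next, with B3LYP-D3(BJ)/def2-SVP as the reference, B3LYP-D3(BJ)/def2-TZVP//B3LYP-D3(BJ)/def2-SVP gives a barrier, counted from the separated molecules, that is 3.5 kcal/mol higher, in electronic energy in the gas phase. Then, with B3LYP-D3(BJ)/def2-SVP as the reference, ωB97X-D/6-311+G(d,p)//B3LYP-D3(BJ)/def2-SVP gives a barrier, counted from the separated molecules, that is 6.0 kcal/mol higher, in electronic energy in the gas phase.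

Where does the step lead? The calculation has a -34.4 kcal/mol reaction energy between the minima at the two ends of the path, in electronic energy at B3LYP-D3(BJ)/def2-SVP in the gas phase. It also has a -36.1 kcal/mol reaction energy between the minima at the two ends of the path, in electronic energy at ωB97M-V/def2-TZVP//B3LYP-D3(BJ)/def2-SVP in the gas phase. I end with a -44.6 kcal/mol reaction energy between the separate, relaxed molecules of the two sides, in electronic energy at ωB97M-V/def2-TZVP//B3LYP-D3(BJ)/def2-SVP in the gas phase. The blind forecast of -28.0 kcal/mol for the reaction energy in electronic energy between the separate, relaxed molecules of the two sides at ωB97M-V/def2-TZVP//B3LYP-D3(BJ)/def2-SVP in the gas phase lies 16.6 kcal/mol over the calculated value.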